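Reading `c1cncc([N+:1]([CH-:8][CH:6]=[CH2:3])=[CH2:5])c1>>c1cncc([N:1]2[CH:8]=[CH:6][CH2:3][CH2:5]2)c1` from left to right, C5-C3 is the one bond to be made, and none has to break.

As drawn, from left to right, this step is a 1,5-electrocyclisation of a C-vinyl azomethine ylide.

What else has to change in the drawing? N1-C5 drops to a single bond. C6-C3 drops to a single bond as well, and C8-C6 rises to a double bond. On the left, N1 carries the formal positive charge and C8 the formal negative charge; the drawn product has neither. That product is a five-membered ring.

Which groups stand on the reacting atoms? The pyridine ring stands on N1, while C5, C8, C6 and C3 carry hydrogen alone. Both ends of the new bond are methylene ends: C5 is joined to N1 and C3 to C6.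

How long is the new bond at the saddle point? The optimised path has C5-C3 measuring 2.49 Å at the transition state, set against C5-C3 measuring 1.55 Å at the product end of the path.

How far has each bond travelled by then? For this question, the bond orders are of Wiberg's kind, in the IAO basis and the charges are IAO charges, at B3LYP-D3(BJ)/def2-SVP. The new bond appears as C5-C3 with a bond order of 0.43 at the transition state. In terms of its whole journey, C5-C3 stands at 31% of its change in bond order. The three bonds of the old chain show C8-C6 with a bond order of 1.50, N1-C5 with a bond order of 1.26 and C6-C3 with a bond order of 1.46.

What charges do the two methylene ends bring to the encounter? One end has a charge of -0.33 e on C5 at the reactant end of the path, then a charge of -0.28 e on C5 at the transition state. The other has a charge of -0.35 e on C3 at the reactant end of the path, then a charge of -0.33 e on C3 at the transition state.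

Where does this place the saddle point between reactant and product? In the calculation, the saddle point is early.

Does an intermediate interrupt the way to the ring? Here the path runs in one stage.

How high is the climb? For the energies, the level is B3LYP-D3(BJ)/def2-TZVP//B3LYP-D3(BJ)/def2-SVP in the gas phase and the energies are given in electronic energy, unless something else is named; a barrier is counted from the reactant at its lowest located minimum. The step has a 9.4 kcal/mol barrier in electronic energy above the reactant at its lowest located minimum at B3LYP-D3(BJ)/def2-TZVP//B3LYP-D3(BJ)/def2-SVP in the gas phase.

And where does the step end? The ring closure comes out with a reaction energy of -40.4 kcal/mol in electronic energy between the separate, relaxed molecules of the two sides at B3LYP-D3(BJ)/def2-TZVP//B3LYP-D3(BJ)/def2-SVP in the gas phase.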